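Bonds to make and break, reading `C/[N+:6]([CH2-:1])=[CH:4]/[C:9](C)=O.CC(C)[C:2]#[CH:5]>>CC(C)[C:2]1=[CH:5][C@@H:4]([C:9](C)=O)[N:6](C)[CH2:1]1`: C4-C5 forms, C1-C2 forms, and nothing drawn breaks. C1 and C4 both sit on N6, with the formal negative charge on C1 and the formal positive charge on N6. C4 also carries the acetyl group. C2 and C5 are the alkyne carbons, and C2 carries the isopropyl group. The product ring has five atoms, C1, C2, C5, C4 and N6, and C2 and C5 are joined there by a double bond.

As drawn, from left to right, this step is a 1,3-dipolar cycloaddition of an azomethine ylide to an alkyne.

Two things are open for these notes. How high is the barrier to joining these two molecules, and what is the reaction energy? And how far does each number differ from level to level?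

The saddle point and the minima on both sides were optimised at B3LYP-D3(BJ)/def2-SVP, and every other level below is a single point on those geometries. For all that follows, the level is B3LYP-D3(BJ)/def2-SVP in the gas phase, the energies are given in electronic energy and a barrier is counted from the separated molecules, unless something else is named. At the geometry's own level, the calculation gives a barrier of 4.1 kcal/mol at B3LYP-D3(BJ)/def2-SVP in the gas phase, in electronic energy, above the separated molecules. Between the two sides it finds a -68.1 kcal/mol reaction energy at B3LYP-D3(BJ)/def2-SVP in the gas phase, in electronic energy, between the separate, relaxed molecules of the two sides.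

Staying with the same basis set, this step has a barrier of 13.0 kcal/mol at B3LYP/def2-SVP//B3LYP-D3(BJ)/def2-SVP in the gas phase, in electronic energy, above the separated molecules. The two sides are separated by a -59.9 kcal/mol reaction energy at B3LYP/def2-SVP//B3LYP-D3(BJ)/def2-SVP in the gas phase, in electronic energy, between the separate, relaxed molecules of the two sides. Set against B3LYP-D3(BJ)/def2-SVP, B3LYP/def2-SVP//B3LYP-D3(BJ)/def2-SVP raises the barrier, counted from the separated molecules, by 8.9 kcal/mol; both barriers are in electronic energy in the gas phase.

On that basis set again, the calculation has a barrier of 2.9 kcal/mol at PBE0-D3(BJ)/def2-SVP//B3LYP-D3(BJ)/def2-SVP in the gas phase, in electronic energy, above the separated molecules. For the two sides, note a -78.0 kcal/mol reaction energy at PBE0-D3(BJ)/def2-SVP//B3LYP-D3(BJ)/def2-SVP in the gas phase, in electronic energy, between the separate, relaxed molecules of the two sides. Set against B3LYP-D3(BJ)/def2-SVP, PBE0-D3(BJ)/def2-SVP//B3LYP-D3(BJ)/def2-SVP lowers the barrier, counted from the separated molecules, by 1.2 kcal/mol; both barriers are in electronic energy in the gas phase.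

The basis set stays once more, and this single point yields a barrier of 6.2 kcal/mol at ωB97X-D/def2-SVP//B3LYP-D3(BJ)/def2-SVP in the gas phase, in electronic energy, above the separated molecules. Its figure for the two sides is a -77.0 kcal/mol reaction energy at ωB97X-D/def2-SVP//B3LYP-D3(BJ)/def2-SVP in the gas phase, in electronic energy, between the separate, relaxed molecules of the two sides. Set against B3LYP-D3(BJ)/def2-SVP, ωB97X-D/def2-SVP//B3LYP-D3(BJ)/def2-SVP raises the barrier, counted from the separated molecules, by 2.1 kcal/mol; both barriers are in electronic energy in the gas phase.

The last entry brings a new basis set as well, and on the same structures it yields a barrier of 7.2 kcal/mol at ωB97M-V/def2-TZVP//B3LYP-D3(BJ)/def2-SVP in the gas phase, in electronic energy, above the separated molecules. For the two sides, write down a -70.8 kcal/mol reaction energy at ωB97M-V/def2-TZVP//B3LYP-D3(BJ)/def2-SVP in the gas phase, in electronic energy, between the separate, relaxed molecules of the two sides. Set against B3LYP-D3(BJ)/def2-SVP, ωB97M-V/def2-TZVP//B3LYP-D3(BJ)/def2-SVP raises the barrier, counted from the separated molecules, by 3.1 kcal/mol; both barriers are in electronic energy in the gas phase.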